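Look at the drawing on the board: `CN(C)[C:1](=[CH2:9])/[CH:4]=[CH:2]\[CH:6]=[CH:7]/[CH3:11]>>CN(C)/[C:1]([CH3:9])=[CH:4]/[CH:2]=[CH:6]\[CH:7]=[CH2:11]`. The forecaster thought first that the chain would have to wind into a helical twist to bring C11 and C9 within reach of each other. The forecaster reasoned that the cis geometry in the chain would allow this with no further costly distortion.

What can you read off the structures for yourself? Walk along the backbone from C9 through C1, C4, C2, C6 and C7 to C11, and you count seven carbons. C11 begins as a methyl end and carries H11, C9 begins as a methylene end, and the dimethylamino group stands on C1. H11-C11 breaks and H11-C9 forms. Along the chain, C1-C9 drops to a single bond and C4-C1 rises to a double bond. C2-C4 drops to a single bond and C6-C2 rises to a double bond. C7-C6 drops to a single bond and C11-C7 rises to a double bond. So C9 ends as a methyl group and C11 as a methylene end.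

As drawn, from left to right, this step is a [1,7]-sigmatropic hydrogen shift.

How high should the climb be? The forecaster reasoned that the lone pair of the dimethylamino group would push electron density onto C9. The forecaster argued that C9 would then be a good acceptor for a hydrogen with partial positive character, and that this should lower the barrier somewhat. What about the saddle point itself? The forecaster expected the step to be close to thermoneutral because the amine would end up on a more substituted alkene. A step so balanced should have a nearly symmetric saddle point, with both partial bonds to H11 well stretched. The forecaster expected the bond to C11 to be a touch shorter than the bond to C9. The forecaster concluded that the transition state should be central.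

Now you can turn to the calculation. What follows is electronic energy at PBE0-D3(BJ)/def2-TZVP on geometries from B3LYP-D3(BJ)/def2-SVP in the gas phase wherever nothing else is named, with each barrier counted from the reactant at its lowest located minimum. How high is the climb, then? The barrier in electronic energy above the reactant at its lowest located minimum in the gas phase, always with the saddle point and the minima on both sides as optimised at B3LYP-D3(BJ)/def2-SVP, comes to 19.9 kcal/mol at B3LYP-D3(BJ)/def2-SVP, 26.2 kcal/mol at M06-2X/def2-TZVP, 18.2 kcal/mol at PBE0-D3(BJ)/def2-SVP, 25.0 kcal/mol at ωB97X-D/6-311+G(d,p) and 20.6 kcal/mol at PBE0-D3(BJ)/def2-TZVP. The blind forecast of 23.0 kcal/mol for the barrier in electronic energy above the reactant at its lowest located minimum at PBE0-D3(BJ)/def2-TZVP//B3LYP-D3(BJ)/def2-SVP in the gas phase came out 2.4 kcal/mol too high.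

What does the top of that climb look like? The saddle point has a single imaginary frequency of 1535i cm-1, and the path runs in one stage. Take the departing side of the hydrogen. The path begins with H11-C11 at 1.11 Å at the reactant end of the path, and the optimised structure at the saddle point has H11-C11 at 1.37 Å at the transition state. The forecast of 1.38 Å for H11-C11 came out 0.01 Å too long, which counts as a hit.

Cross over to the receiving side, where the saddle point has H11-C9 at 1.39 Å. The forecast of 1.42 Å for H11-C9 came out 0.03 Å too long, which counts as a hit. The path finishes with H11-C9 at 1.10 Å at the product end of the path.

How far has each bond come at the saddle point? Bond orders are Wiberg bond orders in the IAO basis and charges are IAO charges, at B3LYP-D3(BJ)/def2-SVP. Around the migrating hydrogen you find an H11-C11 bond order of 0.46 at the transition state and an H11-C9 bond order of 0.44. In the chain, three bonds stand at a C11-C7 bond order of 1.34, a C6-C2 bond order of 1.36 and a C4-C1 bond order of 1.29. The other three bonds of the chain stand at a C7-C6 bond order of 1.48, a C2-C4 bond order of 1.49 and a C1-C9 bond order of 1.30. Back at the hydrogen, H11-C11 has made 51% of its change in bond order, and H11-C9 has made 47% of its change in bond order. The two forming and breaking bonds have made 49% of their change in bond order on average. The blind forecast that the transition state would be central holds: the saddle point is central.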